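Start from what is drawn, and claim nothing beyond it: `[H]/N=[CH:2]/[C:8](C)=[N:7]\[C:6](C)(C)[CH3:5]>>C[C:6](C)=[CH2:5].C[C:8]#[N:7].N=[CH2:2]`. C6 carries two methyl groups beside C5 and N7, and C5 is itself a methyl carbon of the tert-butyl group on N7. C8 carries a methyl group and stands between N7 and C2. C2 carries one hydrogen and a double bond to the imine nitrogen, which has its own hydrogen.

What must change? H5 has to leave C5 and reach C2: C5-H5 breaks and C2-H5 forms. C6-N7 breaks, C8-C2 breaks, and one molecule becomes three. C6-C5 rises to a double bond, and the product holding C8 and N7 is drawn with a triple bond between them. At the saddle point the reacting atoms form a ring of six atoms: C2, C8, N7, C6, C5 and H5. That saddle point and the minima on both sides were optimised at B3LYP-D3(BJ)/def2-SVP in the gas phase, and every other level is a single point on those geometries.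

What has to be known next? How high does this saddle point stand at that level, what does each other level give for it, and how far apart do those values lie? Energies are given in electronic energy at B3LYP-D3(BJ)/def2-SVP in the gas phase, unless something else is named, and a barrier is counted from the minimum at the reactant end of the path. For this step the calculation gives a barrier in electronic energy above the minimum at the reactant end of the path at B3LYP-D3(BJ)/def2-SVP in the gas phase that comes to 78.4 kcal/mol. Is that figure tied to its level? The first single point returns a barrier in electronic energy above the minimum at the reactant end of the path at B3LYP/def2-SVP//B3LYP-D3(BJ)/def2-SVP in the gas phase that comes to 78.3 kcal/mol. A second brings a barrier in electronic energy above the minimum at the reactant end of the path at M06-2X/def2-TZVP//B3LYP-D3(BJ)/def2-SVP in the gas phase that comes to 83.5 kcal/mol. The third yields a barrier in electronic energy above the minimum at the reactant end of the path at ωB97M-V/def2-TZVP//B3LYP-D3(BJ)/def2-SVP in the gas phase that comes to 85.0 kcal/mol.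

A barrier says nothing yet about the two ends of the path, so that gets asked too: how do the minima there stand to each other at each level? The geometry's own level returns a reaction energy in electronic energy between the minima at the two ends of the path at B3LYP-D3(BJ)/def2-SVP in the gas phase that comes to 19.6 kcal/mol. Beside it stands a reaction energy in electronic energy between the minima at the two ends of the path at B3LYP/def2-SVP//B3LYP-D3(BJ)/def2-SVP in the gas phase that comes to 16.2 kcal/mol. Then comes a reaction energy in electronic energy between the minima at the two ends of the path at M06-2X/def2-TZVP//B3LYP-D3(BJ)/def2-SVP in the gas phase that comes to 17.1 kcal/mol. The remaining level brings a reaction energy in electronic energy between the minima at the two ends of the path at ωB97M-V/def2-TZVP//B3LYP-D3(BJ)/def2-SVP in the gas phase that comes to 17.4 kcal/mol.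

How far does each level stand from the geometry's own on the barrier? Take them in the same order. At B3LYP-D3(BJ)/def2-SVP, in electronic energy, the D3(BJ) dispersion term moves the barrier, counted from the minimum at the reactant end of the path, by 0.1 kcal/mol, which counts as about the same. Next, in electronic energy in the gas phase, the change from B3LYP-D3(BJ)/def2-SVP to M06-2X/def2-TZVP//B3LYP-D3(BJ)/def2-SVP raises the barrier, counted from the minimum at the reactant end of the path, by 5.1 kcal/mol. Finally, in electronic energy in the gas phase, the change from B3LYP-D3(BJ)/def2-SVP to ωB97M-V/def2-TZVP//B3LYP-D3(BJ)/def2-SVP raises the barrier, counted from the minimum at the reactant end of the path, by 6.7 kcal/mol.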